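`CC[CH:8]=[C:9]=O.CC(C)C=[C:3]=[O:4]`

You start with two bonds to make, C8-C3 and C9-O4, and you can find both in the reaction as drawn: `CC[CH:8]=[C:9]=O.CC(C)C=[C:3]=[O:4]>>CC[C@@H:8]1[C:9](=O)[O:4]/[C:3]1=C/C(C)C`. As drawn, from left to right, this step is a [2+2] cycloaddition of two ketenes to a 4-alkylidene beta-lactone (the diketene type). What are the two molecules on the left? Each is a ketene. One is ethylketene, with an ethyl group and a hydrogen on C8 and a terminal oxygen on C9. The other is isopropylketene, whose C3 is doubly bonded to O4 and to a carbon bearing the isopropyl group and a hydrogen. What stands on the right? One molecule, a four-membered lactone. Which atoms make up its ring? It runs C8, C9, O4, C3 and back to C8. And what is broken? As drawn, no pair of atoms comes apart: C8-C9 drops to a single bond, and C3-O4 drops to a single bond. Now, what does each ring atom carry? C8 is a stereocentre, with its ethyl group and its hydrogen. C9 is the carbonyl carbon of the lactone. O4 is the ring oxygen. C3 carries an exocyclic double bond to the carbon bearing the isopropyl group, and the drawing gives that double bond a defined geometry. Electronic energies in the gas phase are used throughout; both levels are run on one set of geometries, from B3LYP-D3(BJ)/def2-SVP; a reaction energy is the difference between the separate, relaxed molecules of the two sides. For this step the calculation gives a reaction energy of -32.1 kcal/mol at B3LYP-D3(BJ)/def2-SVP and of -25.6 kcal/mol at B3LYP-D3(BJ)/def2-TZVP, a shift of +6.5 kcal/mol. Among the 134 steps counted for this class, the median shift is +6.4 kcal/mol and eight of ten fall between +5.9 kcal/mol and +7.2 kcal/mol; not among those counted, this step lies inside that span. For a further step of this class, add 6.4 kcal/mol to its reaction energy at B3LYP-D3(BJ)/def2-SVP to estimate the one at B3LYP-D3(BJ)/def2-TZVP, give or take 0.8 kcal/mol (how far that span reaches from its median); the margin is on the shift between the two levels alone, not on how accurate either level is. On this step: -32.1 kcal/mol plus 6.4 kcal/mol gives -25.7 kcal/mol; at B3LYP-D3(BJ)/def2-TZVP the calculation gives -25.6 kcal/mol; the two values lie 0.1 kcal/mol apart, inside the margin. This step's reaction energy is better taken from ωB97M-V/def2-TZVP, which on the same geometries gives -32.4 kcal/mol.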